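`C[C:3]1=[CH:7][CH:4]=[C:1](c2ccccc2Cl)[CH2:6][S:5](=O)(=O)[CH2:2]1`

C6-S5 and C2-S5 are the two bonds that have to break in `C[C:3]1=[CH:7][CH:4]=[C:1](c2ccccc2Cl)[CH2:6][S:5](=O)(=O)[CH2:2]1>>C[C:3](/[CH:7]=[CH:4]\[C:1](c1ccccc1Cl)=[CH2:6])=[CH2:2].O=[S:5]=O`. No bond has to be made between atoms that are apart on the left: every pair of atoms joined on the right is already joined on the left.

What stands on each side? The reactant `CC1=CC=C(c2ccccc2Cl)CS(=O)(=O)C1` is a seven-membered ring of six carbon atoms and one sulfur atom, and that sulfur atom carries two oxygen atoms. On the right stand two molecules, the open chain `C=C(C)/C=C\C(=C)c1ccccc1Cl`, with six carbon atoms in its main line, and sulfur dioxide, `O=S=O`.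

The step drawn here, read from left to right, is a cheletropic loss of sulfur dioxide from a 2,7-dihydrothiepine 1,1-dioxide to a hexa-1,3,5-triene whose middle double bond is cis along the chain.

What does S5 hold on to in the ring? Its two carbon neighbours are C6 and C2. Both are methylene groups, each with two hydrogen atoms, and each is joined to one further ring carbon: C6 to C1, C2 to C3. When C6-S5 and C2-S5 break, S5 leaves with both of its oxygen atoms, and the ring is gone.

What becomes of the carbon atoms left behind? Read along the ring from C2, they run C3, C7, C4, C1, C6. The reactant has its two double bonds between C3 and C7 and between C4 and C1. The product has three, and they are placed differently. C3-C2 rises to a double bond, C4-C7 rises to a double bond, and C6-C1 rises to a double bond. C7-C3 drops to a single bond, and C1-C4 drops to a single bond. The two methylene groups become the two methylene ends of the chain.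

Which groups sit at the reacting atoms? C3, next to C2, bears a methyl group. C1, next to C6, bears a phenyl ring with a chlorine atom on the ring carbon beside the point of attachment. C4 and C7 each bear one hydrogen atom. The two carbon atoms that part from S5 thus have different neighbours: C2 stands beside the methyl-bearing carbon, C6 beside the aryl-bearing carbon.

Counted from the minimum at the reactant end of the path, the energies are electronic, at B3LYP-D3(BJ)/def2-SVP in the gas phase; how far a bond has come is measured by the share made of its change in Wiberg bond order from end to end of the path. The barrier comes to 19.8 kcal/mol, the reaction energy to +12.1 kcal/mol. The saddle point in numbers: C6-S5 2.55 Å (bond order 0.18) and C2-S5 2.16 Å (bond order 0.41).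

At the saddle point the two breaking bonds have come 62% of their way on the mean; its class, 106 steps computed alike, has a median of 64%, with eight of ten from 59% to 67%: this step lies inside that span. Cut in two at their median reaction energy, +12.3 kcal/mol, these steps part so: the less uphill half has its saddle points at a median of 63%, the other half at 65%: 2 points apart, the less uphill half the less far along, but step by step the tie is weak (a correlation of +0.47 between reaction energy and progress; under +0.50): in this class the two halves do not part clearly; this step is of the less uphill half. The 167 classes computed alike, cut in three by their median reaction energies: in the most downhill third (-107.9 kcal/mol to -35.0 kcal/mol) the classes' saddle points lie at a median of 26%, in the middle third at 39%, in the third at the uphill end (-7.8 kcal/mol to +38.4 kcal/mol) at 51%; this step's class, at +12.3 kcal/mol, is of the last third; for related steps textbooks know this direction, the more downhill the earlier the saddle point, as the Hammond postulate. In this step's class the bonds have come within 5 points of the class's median in eight of ten or more of the steps: so much to allow for on a next step of the class. On the same geometries the more reliable ωB97M-V/def2-TZVP gives this step a barrier of 36.1 kcal/mol. For steps of this kind ωB97M-V/def2-TZVP puts the reaction energy about 10 kcal/mol higher than B3LYP-D3(BJ)/def2-SVP does, which would make it about +22 kcal/mol for this step. At ωB97M-V/def2-TZVP the median reaction energy for this step's class would be about +22 kcal/mol in place of +12.3 kcal/mol.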